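`COC(=O)O[C:10](=[CH:11]/[CH:9]=[CH2:5])/[CH:6]=[CH:8]\[CH3:3]`

Bonds to make and break: H3-C5 and H3-C3, read off `COC(=O)O[C:10](=[CH:11]/[CH:9]=[CH2:5])/[CH:6]=[CH:8]\[CH3:3]>>COC(=O)O[C:10](/[CH:11]=[CH:9]\[CH3:5])=[CH:6]/[CH:8]=[CH2:3]`. As drawn, from left to right, this step is a [1,7]-sigmatropic hydrogen shift.

Notes on the reactant. It is one open chain of seven carbons, running C3, C8, C6, C10, C11, C9, C5. Three double bonds alternate with single bonds along it: C5 to C9, C11 to C10, C6 to C8. C3 is a methyl carbon, and H3 is one of its three hydrogens. C5 is a methylene end with two hydrogens. C8, C6, C11 and C9 each carry one hydrogen and nothing else outside the chain. C10, the fourth carbon from either end, carries no hydrogen: it bears the oxygen of a methyl carbonate group, the one substituent on the chain. The rest of that group stands outside the bond changes. Across C10-C11 and C6-C8 the chain is drawn cis.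

Now the changes. H3-C5 forms, and H3-C3 breaks. C3-C8 rises to a double bond, C6-C10 rises to a double bond, and C11-C9 rises to a double bond. C8-C6 drops to a single bond, C10-C11 drops to a single bond, and C9-C5 drops to a single bond.

New in the product: C5 is a methyl carbon holding the former H3, C3 is a methylene end, and the chain is drawn cis across C6-C10 and C11-C9. The carbonate oxygen stays on C10. As drawn, product and reactant are one compound, with the labels lying at opposite ends of the chain.

Counted from the reactant at its lowest located minimum; in this class one molecule passes through the saddle point; all at B3LYP-D3(BJ)/def2-SVP, geometries and harmonic frequencies too, as an ideal gas at 298.15 K and 1 atm. The Gibbs free energy of activation is the electronic barrier plus the changes in zero-point energy and thermal enthalpy, plus the entropy term, which is minus the temperature times the change in entropy. 21.4 kcal/mol in electronic energy, 20.5 kcal/mol in free energy: a correction of -0.9 kcal/mol. Over 333 counted reactions of the class: a median of -0.6 kcal/mol, -1.4 kcal/mol to 0.0 kcal/mol for four in five; here it lies inside that range. Among these reactions a correction of -0.6 kcal/mol brought the electronic barrier to the one in free energy, within a margin of 0.8 kcal/mol, in at least four cases in five. What the median correction gives here, 20.8 kcal/mol, misses the computed 20.5 kcal/mol by 0.3 kcal/mol: inside the margin.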